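`C/[CH:9]=[CH:2]\CO.C[C:8](=[O:5])[O:3][OH:4]>>C[C@H:9]1[C@@H:2](CO)[O:4]1.C[C:8]([OH:5])=[O:3]`

`C/[CH:9]=[CH:2]\CO.FC(F)(F)[C:8](=[O:5])[O:3][OH:4]>>C[C@@H:9]1[C@H:2](CO)[O:4]1.FC(F)(F)[C:8]([OH:5])=[O:3]`

As drawn, from left to right, either reaction is an epoxidation of an alkene by a peracid (the Prilezhaev reaction).

Both reactions start from the same alkene, an allylic alcohol with a methyl group on C9 and a hydroxymethyl group on C2, the two drawn cis across the double bond. Both also use the same working end of a peracid: C8 carries a carbonyl oxygen, O5, and a chain O3-O4 that ends in H4. The methyl member uses peracetic acid and the trifluoromethyl member uses trifluoroperacetic acid.

In each reaction, O4 bonds to the alkene: C9-O4 and C2-O4 form, and C9-C2 drops to a single bond. O4-O3 breaks and O4-H4 breaks, while H4-O5 forms. C8-O5 drops to a single bond and O3-C8 rises to a double bond.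

The one group that is changed sits on C8: a methyl group in the methyl member, a trifluoromethyl group in the trifluoromethyl member. C8 keeps the same three neighbours from start to finish. The group takes part in no bond that forms or breaks, and it stands one atom away from O3 and O5.

The products are an epoxide, a three-membered ring carrying the methyl and hydroxymethyl groups, and a carboxylic acid: acetic acid from the methyl member, trifluoroacetic acid from the trifluoromethyl member.

A barrier means, for both members, the height above the separated molecules; gaps of 1.0 kcal/mol or less are left uncalled; both kinds of energy rest on the geometries computed at B3LYP-D3(BJ)/def2-SVP, and the harmonic frequencies are computed there too; all barriers here come from one level, B3LYP-D3(BJ)/def2-SVP, in the gas phase; 298.15 K and 1 atm, ideal gas, are the conditions of the free energies; at the saddle point the two molecules move as one: of two molecules' translation and rotation only one molecule's is left, and the free energy counts that loss where the electronic energy does not.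

The barriers in electronic energy are 6.3 kcal/mol for the methyl member and 2.7 kcal/mol for the trifluoromethyl member; between the two lies a gap of 3.6 kcal/mol, the trifluoromethyl member being the lower.

In free energy one finds a barrier of 17.9 kcal/mol for the methyl member and of 14.2 kcal/mol for the trifluoromethyl member: the trifluoromethyl member has the lower barrier, by 3.7 kcal/mol.

The methyl member's barrier moves by +11.6 kcal/mol from electronic energy to free energy, the trifluoromethyl member's by +11.5 kcal/mol; the trifluoromethyl member's barrier less the methyl member's makes a gap of -3.6 kcal/mol before the change and of -3.7 kcal/mol after, a move of 0.1 kcal/mol.

Among 551 counted pairs that 404 reactions of the class form, 10.9 kcal/mol is the median size of a barrier's move and 0.3 kcal/mol that of a gap's; eight of ten gaps move by 0.8 kcal/mol or less; counted over the 390 pairs whose gap is called in electronic energy: the same order in free energy in 361, the other order in none, too close to call in 29; this pair is among those counted.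

If a further pair of this class is in question, the gap in electronic energy carries over to free energy as it is, within 0.8 kcal/mol in eight cases of ten; a barrier by itself moves by 10.9 kcal/mol in the median, at least twice as far as a gap (0.3 kcal/mol); how true the harmonic treatment is lies outside these numbers.

Here the gap moves by 0.1 kcal/mol, which is within the allowance of 0.8 kcal/mol; the order of the two holds, with the trifluoromethyl member the lower in electronic energy as in free energy.

How often such an estimate holds was counted on some computed cases of the class; for further cases it may hold less often.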